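On seeing `C[C:9](=O)[O:6]/[C:8](C)=[N:5]/c1cccc(F)c1>>C[C:9](=O)[N:5](c1cccc(F)c1)[C:8](C)=[O:6]`, the forecaster thought of an acetyl group migrating from oxygen to nitrogen within one molecule.

The step drawn here, read from left to right, is a Mumm rearrangement.

What can be read from the drawing alone? On the left, the acetyl carbon C9 is bonded to O6, O6 is bonded to C8, and C8 carries a double bond to N5, which bears the fluorophenyl ring. On the right, N5 carries both carbonyl carbons, C8 and C9, and O6 is the carbonyl oxygen of C8. N5-C9 forms and O6-C9 breaks. In the same step, C8-N5 drops to a single bond and C8-O6 rises to a double bond.

What does that imply for the way across? The forecaster pictured a cyclic transition state with C9 shared between N5 and O6. It expected C8 to complete the ring.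

And how hard should the crossing be? The forecaster reasoned that the fluorine would make N5 a poorer donor. It argued that O6 should leave readily as its new double bond to C8 formed. It judged that the tight ring would weigh heaviest on the barrier, with C9 forced toward a tetrahedral geometry.

Where on the path should the saddle point lie? The forecaster reasoned that the product should be the more stable side, so the transition state should not be late. It argued that the ring would need both partial bonds well developed, so the transition state should be central. The forecaster guessed a length for each partial bond from that picture.

The first thing to establish is the height of the climb. Barriers are counted from the reactant at its lowest located minimum; unless something else is named they are given in electronic energy, in the gas phase, at ωB97M-V/def2-TZVP//B3LYP-D3(BJ)/def2-SVP. The calculation gives a barrier of 20.7 kcal/mol in electronic energy above the reactant at its lowest located minimum at ωB97M-V/def2-TZVP//B3LYP-D3(BJ)/def2-SVP in the gas phase. The blind forecast of 29.0 kcal/mol for the barrier in electronic energy above the reactant at its lowest located minimum at ωB97M-V/def2-TZVP//B3LYP-D3(BJ)/def2-SVP in the gas phase was 8.3 kcal/mol too high.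

What separates the two ends of the step? The calculation reports a reaction energy in electronic energy between the separate, relaxed molecules of the two sides at ωB97M-V/def2-TZVP//B3LYP-D3(BJ)/def2-SVP in the gas phase that comes to -11.2 kcal/mol.

What sort of point is the top of the climb? The optimised structure there has a single imaginary frequency of 333i cm-1. What moves in that mode? Of the stretching of the two forming and breaking bonds in the imaginary mode, N5-C9 makes up 38%, and of the stretching of the two forming and breaking bonds in the imaginary mode, O6-C9 makes up 62%.

Now the distances, one bond at a time. The path ends with N5-C9 at 1.43 Å at the product end of the path, and the saddle point has N5-C9 at 1.91 Å at the transition state. The forecast of 1.95 Å for N5-C9 was 0.04 Å too long, which counts as a hit.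

The bond that breaks needs the same check. The path starts with O6-C9 at 1.40 Å at the reactant end of the path, and the saddle point has O6-C9 at 1.78 Å at the transition state. The forecast of 1.80 Å for O6-C9 was 0.02 Å too long, which counts as a hit.

Distances say nothing directly about the electrons, so those come next. Bond orders are Wiberg bond orders in the IAO basis and charges are IAO charges, at B3LYP-D3(BJ)/def2-SVP. For O6, the calculation assigns -0.33 e on O6 at the reactant end of the path and -0.43 e on O6 at the transition state. The nitrogen has -0.32 e on N5 at the reactant end of the path and -0.28 e on N5 at the transition state. The migrating carbon has 0.54 e on C9 at the reactant end of the path and 0.51 e on C9 at the transition state.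

What remains is the position of the saddle point on the path, and that needs the bond orders. The two bonds at C9 stand at an N5-C9 bond order of 0.40 and an O6-C9 bond order of 0.46. The two bonds at C8 stand at a C8-O6 bond order of 1.33 and a C8-N5 bond order of 1.48. Measured against the ends of the path, N5-C9 has covered 38% of the way to its product bond order, and O6-C9 has covered 52% of the way to its product bond order. The two forming and breaking bonds have made 45% of their change in bond order on average. The blind forecast that the transition state would be central holds: the saddle point is central.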